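Which bonds have to be made and broken in the step `C[C@@H:6]1[CH:2]=[C:5](c2ccccc2)[CH2:3][C:1](=O)[O:7]1>>C/[CH:6]=[CH:2]/[C:5](c1ccccc1)=[CH2:3].O=[C:1]=[O:7]`?

The step drawn here, read from left to right, is a retro-hetero-Diels-Alder loss of carbon dioxide from a 3,6-dihydro-2-pyranone to a diene.

Two bonds break, C3-C1 and C6-O7, and no new connection appears between atoms that stand apart in the reactant. The other four changes lie on bonds that are already there: C3-C5 rises to a double bond, C2-C6 rises to a double bond, O7-C1 rises to a double bond, and C5-C2 drops to a single bond.

Now let us see where those atoms sit in the reactant, `C[C@@H:6]1[CH:2]=[C:5](c2ccccc2)[CH2:3][C:1](=O)[O:7]1`. It is a six-membered ring of five carbons and one oxygen, and going round it you meet C1, C3, C5, C2, C6 and O7. C1 is a carbonyl carbon: it bears an oxygen by a double bond and is joined to O7 and to C3, so the ring contains an ester group. C3 is a methylene group carrying two hydrogens, placed between C1 and C5. C5 bears the phenyl group and is joined to C2 by the one double bond of the ring outside that phenyl group. C2 carries one hydrogen. C6 carries one hydrogen and the methyl group, and it is the one stereocentre of the molecule, drawn with a defined configuration. O7 links C6 to C1, which closes the ring. The phenyl group on C5 and the methyl group on C6 keep their bonds to those atoms.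

The products are carbon dioxide, `O=[C:1]=[O:7]`, in which C1 bears two double-bonded oxygens, one of them O7, and the open-chain diene `[CH2:3]=[C:5](/[CH:2]=[CH:6]/C)c1ccccc1`, with a terminal methylene at C3 and the C2-C6 double bond drawn trans.

B3LYP-D3(BJ)/def2-SVP for energies, geometries and harmonic frequencies alike, an ideal gas at 298.15 K and 1 atm; in this class one molecule passes through the saddle point, and barriers count from the reactant at its lowest located minimum.

Added here are the changes in zero-point energy and thermal enthalpy and the entropy term, which is minus the temperature times the change in entropy.

This reaction's barrier: 32.0 kcal/mol in electronic energy, 30.0 kcal/mol in free energy; the correction is -2.0 kcal/mol.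

491 reactions of the class are counted: their median correction is -2.2 kcal/mol, and four of five run from -2.9 kcal/mol to -1.4 kcal/mol; here it lies inside that range.

For a further reaction of the class: its electronic barrier less 2.2 kcal/mol, margin 0.8 kcal/mol: enough in at least four of five counted reactions.

What the median correction gives here, 29.8 kcal/mol, misses the computed 30.0 kcal/mol by 0.2 kcal/mol: inside the margin.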